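Take the bonds that have to be made and broken in `FC(F)(F)O[c:4]1nc[cH:8][n:2][n:5]1.Clc1ccc(C[C:7]#[CH:1])cc1>>FC(F)(F)O[c:4]1nc[cH:8][cH:1][c:7]1Cc1ccc(Cl)cc1.[N:2]#[N:5]`: C4-C7 and C8-C1 form, C4-N5 and N2-C8 break. The step drawn here, read from left to right, is a Diels-Alder reaction of a triazine or pyridazine with an alkyne in which dinitrogen leaves in the same kinetic step. From the saddle point the path followed at this level leads down to the aromatic ring and dinitrogen and passes the bicyclic adduct's geometry without stopping at a minimum.

What are you looking at on the left? One molecule is a triazine, a six-membered ring holding three nitrogen atoms. Trace the ring from C4: C4 is bonded to N5, N5 to N2 and N2 to C8, and the way from C8 round to C4 runs through a ring carbon with its hydrogen and the third nitrogen. What sits at the reacting atoms? C4 carries a trifluoromethoxy group, attached through its oxygen, and C8 carries one hydrogen. N2 and N5 are neighbours in the ring and carry no substituent.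

And the other molecule? It is a terminal alkyne, with C7 triple-bonded to C1. C1 carries a hydrogen. C7 carries a methylene group, and that methylene group links it to a benzene ring with a chlorine atom para to the methylene carbon.

What comes out on the right? You get two molecules. N2 and N5 leave as dinitrogen. The new ring is a pyridine, six-membered, with the third nitrogen of the triazine as its one nitrogen atom. In it C4 bears the trifluoromethoxy group, C7 the methylene group with its chlorophenyl ring, and C1 and C8 one hydrogen each.

Gas phase, electronic energies, barriers from the separated molecules; the geometries come from B3LYP-D3(BJ)/def2-SVP. This step's barrier is 17.8 kcal/mol at B3LYP-D3(BJ)/def2-SVP and 23.0 kcal/mol at B3LYP-D3(BJ)/def2-TZVP: it moves by +5.2 kcal/mol. Eight of ten of the 296 steps of its class computed alike show a move between +2.7 kcal/mol and +5.0 kcal/mol, with a median of +3.5 kcal/mol: this step lies over the upper end of that span. The barrier at B3LYP-D3(BJ)/def2-TZVP of a next step computed alike is estimated by its barrier at B3LYP-D3(BJ)/def2-SVP with the class's median added, give or take 1.5 kcal/mol: eight of ten or more of the counted steps lay inside. This step's own barriers, 17.8 kcal/mol at B3LYP-D3(BJ)/def2-SVP and 23.0 kcal/mol at B3LYP-D3(BJ)/def2-TZVP, differ by 5.2 kcal/mol; the sum comes to 21.3 kcal/mol with the median, 1.7 kcal/mol away: outside the allowance. None of the 296 steps counted is this step.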